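At the reactant end of the path, before any bond has started to change, there stands one neutral molecule, `CC(=O)N(C)CC[Se@@](C)=O`. A two-carbon link joins an amide nitrogen to a selenium atom. The nitrogen carries a methyl group and an acetyl group, and the selenium carries a methyl group and a doubly bonded oxygen. With labels on the reacting atoms, the whole step is drawn as `CC(=O)N(C)[CH2:5][CH2:2][Se@@:3](C)=[O:9]>>CC(=O)N(C)[CH:5]=[CH2:2].C[Se:3][OH:9]`. The right-hand side holds two molecules, `C=CN(C)C(C)=O` and `C[Se]O`. As drawn, from left to right, this step is a selenoxide syn elimination.

Take the reacting atoms in the order of their connections. C5 is the carbon bonded to the amide nitrogen; it bears H5 and another hydrogen, and it is bonded to C2. C2 is a methylene carbon, bonded to C5 and to Se3. Se3 bears C2, O9 and the methyl group, and it is drawn as a stereocentre. The four heavy atoms C5, C2, Se3 and O9 make up a chain, with H5 attached at the C5 end and O9 standing at the other end.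

Now compare the two sides of the drawing. H5 stands on C5 on the left and on O9 on the right: the H5-C5 bond breaks and the new H5-O9 bond forms. C2-Se3 breaks as well, and this separates the molecule into its two products. Se3 goes off with its methyl group and O9, and in that product O9 is singly bonded to Se3 and carries the former H5. The C5-C2 bond rises to a double bond. C5 then bears the amide nitrogen and one hydrogen, and C2 ends as a terminal methylene group. Of the bonds at the reacting atoms, one forms, two break, one goes from single to double, and another goes from double to single as drawn. The acetyl group and the methyl group on the nitrogen are drawn unchanged on both sides, as is the methyl group on Se3.

How far a bond has come means the share that it has made of its change in Wiberg bond order between the path's two ends; energies are electronic, at B3LYP-D3(BJ)/def2-SVP, in the gas phase, counted from the minimum at the reactant end of the path. 18.0 kcal/mol is the barrier, -13.1 kcal/mol the reaction energy. The saddle point in numbers: H5-O9 1.24 Å (bond order 0.45), H5-C5 1.38 Å (bond order 0.44) and C2-Se3 2.37 Å (bond order 0.53). 48%: so far, on the mean, the three forming and breaking bonds have come at the saddle point; over 35 steps of the class, computed alike, the median is 46%, and the middle eight tenths run from 44% to 48%: this step lies at the upper edge of that span, within a point of its end. These steps split at their median reaction energy, -6.7 kcal/mol: the more downhill half has its saddle points at a median of 46%, the other half at 47%: within a point of each other: in this class the two halves do not part; this step is of the more downhill half. Its class beside two others computed alike, in the order of their median reaction energies; each gives that median and the median of how far the bonds have come at the saddle points: 57 steps of the kind a 1,3-dipolar cycloaddition of an azomethine imine to an alkyne: -58.7 kcal/mol, 24%; this step's own class, 35 steps: -6.7 kcal/mol, 46%; 35 steps of the kind a [2+2] cycloreversion of a beta-lactam to an alkene and an isocyanate: +13.6 kcal/mol, 66%. In this step's class the bonds have come within 2 points of the class's median in eight of ten or more of the steps: so much to allow for on a next step of the class.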